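The bonds at stake in `CC[C@:4]1(C2CCC2)[CH2:6][C:1](=O)[O:8]1>>CC[C:4](C1CCC1)=[CH2:6].O=[C:1]=[O:8]` are four. C6-C1 breaks and C4-O8 breaks. C6-C4 rises to a double bond, and O8-C1 rises to a double bond. Nothing forms between atoms that stand apart in the reactant: every bond on this list joins two atoms already joined as drawn.

What does the reactant hold? `CC[C@:4]1(C2CCC2)[CH2:6][C:1](=O)[O:8]1` is a lactone with a four-membered ring, running from C4 through C6 to C1, on to O8 and back to C4. C1 is the carbonyl carbon of the ring, and its carbonyl oxygen stands outside the ring and bears no label. C6 is a methylene group between C1 and C4. C4 is the stereocentre: it bears O8, C6, an ethyl group and a cyclobutyl group.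

Where do the atoms go? C1 goes off with O8 and with the carbonyl oxygen, and these three atoms make up carbon dioxide, `O=C=O`. C4 and C6 stay in the alkene `[CH2:6]=[C:4](CC)C1CCC1`, in which C6 is the methylene end and C4 carries the ethyl and cyclobutyl groups.

What becomes of the substituents? The ethyl group and the cyclobutyl ring hold no bond on the list. The cyclobutyl ring passes into the alkene intact, and every hydrogen stays on its carbon. The reactant has two four-membered rings, the lactone and the cyclobutyl ring; the alkene has the cyclobutyl ring alone, and it has no stereocentre.

How high is the barrier on the way to these two products?

Energies are electronic, at B3LYP-D3(BJ)/def2-SVP; the barrier is counted from the minimum at the reactant end of the path; each number in a solvent rests on single points at the gas-phase geometries and is set against the gas phase; 0.5 kcal/mol or less counts as about the same. The calculation finds a barrier of 31.9 kcal/mol in the gas phase for this step.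

For acetonitrile, the conductor-like model lowers the barrier by 4.3 kcal/mol; SMD lowers it by 3.8 kcal/mol. For toluene, the conductor-like model lowers the barrier by 2.2 kcal/mol; SMD lowers it by 1.7 kcal/mol. Of the two solvents in the conductor-like model, acetonitrile gives the lower barrier, by 2.1 kcal/mol.

The charges are IAO charges. The labelled atoms are C1, C4, C6 and O8, the atoms of the lactone ring as drawn; at them C6-C1 breaks, C4-O8 breaks, and C6-C4 and O8-C1 each rise to a double bond. The labelled atoms bear 0.30 e more charge, whatever its sign, at the transition state than at the reactant end of the path. In every 100 steps computed alike whose labelled atoms bear over 0.10 e more charge, signs aside, at the transition state, acetonitrile in the conductor-like model lowers the barrier in 64, raises it in 16 and leaves it about the same in 20: this step belongs to the 64 with the lower barrier; in SMD acetonitrile lowers this step's barrier.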